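Which bonds between the labelled atoms have to be made and broken in `C[C:6](=[O:4])[N-:9][N+:1]#[C:3]c1cccc(C(F)(F)F)c1>>C[c:6]1[o:4][c:3](-c2cccc(C(F)(F)F)c2)[n:1][n:9]1`? The step drawn here, read from left to right, is a ring closure of an N-acyl nitrile imine to a 1,3,4-oxadiazole. One bond has to be made, C3-O4, and none has to be broken. The reactant `C[C:6](=[O:4])[N-:9][N+:1]#[C:3]c1cccc(C(F)(F)F)c1` is built on a chain of five atoms running O4, C6, N9, N1, C3, with O4 at one end and C3 at the other. The negative formal charge stands on N9 and the positive one on N1, and the molecule as a whole is neutral. C6, the carbonyl carbon, carries a methyl group. C3 carries a phenyl ring, and the trifluoromethyl group of that ring stands meta to the ring carbon bonded to C3. The product `C[c:6]1[n:9][n:1][c:3](-c2cccc(C(F)(F)F)c2)[o:4]1` is a neutral five-membered ring of one oxygen, two nitrogens and two carbons, with the two nitrogens adjacent. The new bond C3-O4 joins the two ends of the chain and closes that ring, and O4 stands between C6 and C3 in the product. Both formal charges of the reactant are gone in the product, where N9 and N1 each carry none. C6-O4, drawn double in the reactant, drops to a single bond. N9-C6, drawn single in the reactant, rises to a double bond. C3-N1, drawn triple in the reactant, drops to a double bond. Everything here is at B3LYP-D3(BJ)/def2-SVP in the gas phase, the geometries and harmonic frequencies too; throughout this class one molecule becomes another; both reaction energies are taken between the reactant and the product, each at its lowest located minimum, the reactant side's energy being taken off the product side's. This step's reaction energy is -34.0 kcal/mol in electronic energy and -32.1 kcal/mol with zero-point energy: a correction of +1.9 kcal/mol. Zero-point energy is what vibrations hold even at absolute zero; no molecule is gained or lost here, so the correction reflects stiffer or softer vibrations, not more or fewer of them. Leaving the class aside and counting all 14,077 computed steps in which one molecule becomes another, none larger than 26 non-hydrogen atoms, the corrections centre on a median of 0.0 kcal/mol, with four in five between -0.9 kcal/mol and +1.8 kcal/mol; for any such step of a class not counted here the electronic reaction energy stands as the estimate; margin 1.8 kcal/mol. In this class by itself 134 steps are counted: a median correction of +1.6 kcal/mol, with four in five from +1.5 kcal/mol to +1.9 kcal/mol; the step told here stands at the upper end of that range. Knowing the class sharpens the estimate: add 1.6 kcal/mol to the electronic reaction energy of a further step to reach the one with zero-point energy, margin 0.3 kcal/mol, as far as that range reaches from the median; it is the correction's spread that the margin measures: how accurate the reaction energy is at this level is another matter. On this step the coarser rule adds nothing: -34.0 kcal/mol against -32.1 kcal/mol computed, 1.9 kcal/mol apart, outside the coarser rule's margin of 1.8 kcal/mol. By the class's median, -34.0 kcal/mol plus 1.6 kcal/mol, the estimate for this step is -32.4 kcal/mol: a gap of 0.3 kcal/mol to the computed -32.1 kcal/mol, inside the class's margin of 0.3 kcal/mol; on this step the class's rule is the closer of the two. B3LYP-D3(BJ)/def2-SVP puts this step's electronic reaction energy too high: on the same geometries ωB97M-V/def2-TZVP gives -43.2 kcal/mol.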